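Read as drawn, the reaction `O=c1o[cH:9][cH:5][cH:3][cH:4]1.Brc1ccc([CH:1]=[CH2:7])cc1>>O=C1O[C@H:9]2[CH:5]=[CH:3][C@@H:4]1[CH2:7][C@@H:1]2c1ccc(Br)cc1` places the ring oxygen on C9, the ring carbonyl carbon on C4, a para-bromophenyl group on C1 and two hydrogens on the terminal carbon C7. The step drawn here, read from left to right, is a Diels-Alder reaction of a 2-pyrone with an alkene. The left side holds two molecules. One of them, `O=c1[cH:4][cH:3][cH:5][cH:9]o1`, is a six-membered ring of five carbons and one oxygen; the ring runs from that oxygen through C9, C5, C3 and C4 to the carbonyl carbon, and each of the four labelled carbons bears one hydrogen. The other, `[CH2:7]=[CH:1]c1ccc(Br)cc1`, is a styrene with bromine para to the vinyl group, whose two carbons are C1, attached to the benzene ring, and C7. The right side holds one molecule, `O=C1O[C@H:9]2[CH:5]=[CH:3][C@@H:4]1[CH2:7][C@@H:1]2c1ccc(Br)cc1`, a bridged bicyclic lactone with C9 and C4 as its bridgeheads. Three two-atom bridges join these bridgeheads: the ring oxygen with the carbonyl carbon, C5 with C3, and C1 with C7. C4-C7 forms and C9-C1 forms, and these two new bonds close a six-membered carbocycle through C4, C3, C5, C9, C1 and C7. No connection between atoms is gone. In the Kekulé drawing of the pyrone, C5-C9 drops to a single bond, C4-C3 drops to a single bond and C3-C5 rises to a double bond. The vinyl bond C7-C1 drops to a single bond. The product drawing assigns a configuration at C9, C4 and C1. Both levels are run on one set of geometries, from B3LYP-D3(BJ)/def2-SVP; a reaction energy is the difference between the separate, relaxed molecules of the two sides; the comparison is of electronic energies in the gas phase. This step's reaction energy is -23.4 kcal/mol at B3LYP-D3(BJ)/def2-SVP and -17.2 kcal/mol at B3LYP-D3(BJ)/def2-TZVP, a shift of +6.2 kcal/mol. Over 317 counted steps of this class, the same change of level shifts the reaction energy by +7.0 kcal/mol in the median, by +6.2 kcal/mol to +8.4 kcal/mol in eight of ten; this step, one of those counted, lies at the lower end of that span. With a further step of this class in hand, the estimate of the reaction energy at B3LYP-D3(BJ)/def2-TZVP is the value at B3LYP-D3(BJ)/def2-SVP plus 7.0 kcal/mol, usually to within 1.4 kcal/mol, that span's farthest reach from its median; the margin tells how well the one level can stand in for the other in this class, not how accurate either is. For this step the rule yields -23.4 kcal/mol plus 7.0 kcal/mol, that is -16.4 kcal/mol; the calculation at B3LYP-D3(BJ)/def2-TZVP has -17.2 kcal/mol, a gap of 0.8 kcal/mol, inside the margin.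

How often such an estimate holds was counted on some computed cases of the class; for further cases it may hold less often.

This step's reaction energy is better taken from ωB97M-V/def2-TZVP, which on the same geometries gives -29.1 kcal/mol.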